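How high is the barrier of the step `Fc1c(F)c(F)c([C:3]2=[CH:8][CH:1]=[CH:7][CH2:6][S:2]2)c(F)c1F>>Fc1c(F)c(F)c([C:3](/[CH:8]=[CH:1]\[CH:7]=[CH2:6])=[S:2])c(F)c1F`, and what does that number rest on?

One bond has to break, S2-C6, and no bond forms between atoms that start apart. The remaining changes are changes of bond type along the atoms that stay linked. S2-C3 rises to a double bond. C6-C7 rises to a double bond, and C1-C8 rises to a double bond. C8-C3 drops to a single bond, and C7-C1 drops to a single bond. Going round the drawn ring from sulfur, the atoms are S2, C3, C8, C1, C7 and C6. The ring has six atoms, with the pentafluorophenyl group on C3 and two hydrogens on C6. With S2-C6 broken, these atoms form an open chain running from C6 to S2.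

As drawn, from left to right, this step is a six-electron ring opening of a 2H-thiopyran, in which the bond from sulfur to the saturated ring carbon breaks, to an open-chain thiocarbonyl compound with a cis middle double bond.

Four questions stay open. How high above the reactant does the saddle point lie? How far does that height move when the same structures are taken to other levels of theory? How far does it move when a solvent model is switched on? And where does the step end?

One saddle point can be quoted as several numbers, each correct, and the convention comes before the first of them. The level here is ωB97M-V/def2-TZVP//B3LYP-D3(BJ)/def2-SVP in the gas phase and the kind of energy electronic energy, save where another is named; a barrier is measured from the reactant at its lowest located minimum. Under that convention the ring opening needs a barrier of 34.2 kcal/mol at ωB97M-V/def2-TZVP//B3LYP-D3(BJ)/def2-SVP in the gas phase, in electronic energy, above the reactant at its lowest located minimum.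

Now the structures stay and the level changes. One set of structures, the saddle point and the minima on both sides as optimised at B3LYP-D3(BJ)/def2-SVP, gives a barrier in electronic energy above the reactant at its lowest located minimum in the gas phase of 26.9 kcal/mol at B3LYP-D3(BJ)/def2-SVP, 32.4 kcal/mol at PBE0-D3(BJ)/def2-TZVP, 33.6 kcal/mol at ωB97X-D/def2-TZVP and 34.2 kcal/mol at ωB97M-V/def2-TZVP. Counted against the level of the geometries, from B3LYP-D3(BJ)/def2-SVP to PBE0-D3(BJ)/def2-TZVP//B3LYP-D3(BJ)/def2-SVP the barrier, counted from the reactant at its lowest located minimum, rises by 5.5 kcal/mol; both barriers are in electronic energy in the gas phase. Along the same line, from B3LYP-D3(BJ)/def2-SVP to ωB97X-D/def2-TZVP//B3LYP-D3(BJ)/def2-SVP the barrier, counted from the reactant at its lowest located minimum, rises by 6.7 kcal/mol; both barriers are in electronic energy in the gas phase.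

The solvent models come last, four of them, each applied to the same saddle point and reactant. With the first solvent, the barrier, counted from the reactant at its lowest located minimum, moves by 0.1 kcal/mol, which counts as about the same, on the way from the gas phase into a conductor-like polarizable continuum model of acetonitrile, at B3LYP-D3(BJ)/def2-SVP, in electronic energy, and the barrier, counted from the reactant at its lowest located minimum, moves by 0.0 kcal/mol, which counts as about the same, on the way from the gas phase into the SMD (solvation model based on density) continuum model of acetonitrile, at B3LYP-D3(BJ)/def2-SVP, in electronic energy. With the second solvent, the barrier, counted from the reactant at its lowest located minimum, moves by 0.0 kcal/mol, which counts as about the same, on the way from the gas phase into a conductor-like polarizable continuum model of toluene, at B3LYP-D3(BJ)/def2-SVP, in electronic energy, and the barrier, counted from the reactant at its lowest located minimum, moves by 0.1 kcal/mol, which counts as about the same, on the way from the gas phase into the SMD (solvation model based on density) continuum model of toluene, at B3LYP-D3(BJ)/def2-SVP, in electronic energy.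

The step leads to the open-chain thiocarbonyl compound. The step has a reaction energy of 21.9 kcal/mol at B3LYP-D3(BJ)/def2-SVP in the gas phase, in electronic energy, between the minima at the two ends of the path. The path ends with a reaction energy of 27.9 kcal/mol at ωB97M-V/def2-TZVP//B3LYP-D3(BJ)/def2-SVP in the gas phase, in electronic energy, between the minima at the two ends of the path.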